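Note to self, structures first: `Fc1c(-c2ccsc2/[CH:7]=[N:9]/c2ccc(F)cc2)cccc1.[CH:10](/[N:11]1CCC[C@H]1[C:3](=O)[OH:8])=[CH:5]\C>>c1(F)ccc([NH:9][C@@H:7]([C@H:5](C)/[CH:10]=[N+:11]2/[C@H]([C:3](=O)[O-:8])CCC2)c2sccc2-c2c(F)cccc2)cc1`. On the imine, C7 carries one hydrogen and a thiophene ring, and that ring has an ortho-fluorophenyl group on the carbon next to the one bonded to C7. N9 carries a para-fluorophenyl ring. On the enamine, C5 carries a methyl group and a double bond to C10, and C10 is bonded to the ring nitrogen N11. The ring carbon next to N11 bears the carboxylic acid, with C3 as its carbon, O8 as its hydroxyl oxygen and H8 on O8. Two bonds form, C7-C5 and N9-H8, and H8-O8 breaks. C10-C5 becomes a single bond, N11-C10 rises to a double bond and N9-C7 becomes single. In the product N11 bears a positive formal charge and O8 a negative one.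

The change drawn is an addition of a proline enamine to an imine.

The forecaster pictured one cyclic arrangement with C5 attacking C7 while the acid hands H8 to N9. The forecaster expected protonation by the acid to activate the imine. The forecaster judged the imine only moderately electrophilic. The methyl group on C5 and the aryl thiophene on C7 should add some cost. The forecaster reasoned that attraction between the two partners should offset much of the intrinsic barrier. It also expected charge separation to be penalised at the transition state. The saddle point should then lie above the separate molecules.

For the reaction energy, the forecaster reasoned that trading two pi bonds for a carbon-carbon sigma bond should release energy. Moving the proton from acid to nitrogen was thought to cost much of that gain. The forecaster expected a contact between the carboxylate and the new hydrogen on N9 to soften that cost. It concluded that the step should run downhill overall.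

Values are gas-phase electronic energy, measured from the separate molecules, unless said otherwise. A neural network potential named OrbMol v2 gave the energies and coordinates.

The saddle point has a barrier that comes to 5.4 kcal/mol above the separated molecules, in electronic energy. On its height, the blind forecast of 5.0 kcal/mol for the barrier in electronic energy above the separate molecules turned out 0.4 kcal/mol too low. The barrier rests on one starting conformer.

Now the kind of energy. The treatment of low modes after Grimme gives each vibration an entropy between that of a harmonic oscillator and that of a free rotor, closer to the rotor the softer the vibration, and it leaves zero-point energy and enthalpy harmonic. Free energy (low modes after Grimme, at 298 K and 1 atm) instead of electronic energy raises the barrier from the separated molecules by 17.5 kcal/mol. The figure for the saddle point on that footing is a barrier that comes to 22.9 kcal/mol above the separated molecules, in free energy.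

Next, where does the count begin? The electronic barrier is 15.6 kcal/mol higher from the complex of both partners than from the isolated molecules. The saddle point then stands at a barrier that comes to 21.0 kcal/mol above the complex of the two partners, in electronic energy. The free-energy counterpart is a barrier that comes to 22.5 kcal/mol above the two partners' complex, in free energy.

Last, the two sides of the step. The step has a reaction energy that comes to 0.9 kcal/mol from the first minimum to the last (a count that starts at the reactant complex), in electronic energy. The step also has a reaction energy that comes to -14.7 kcal/mol between the separate, relaxed molecules of the two sides, in electronic energy. The blind forecast of -10.0 kcal/mol for the reaction energy in electronic energy between the separated, relaxed molecules of both sides was 4.7 kcal/mol too high. The potential aims to copy ωB97M-V with def2-TZVPD. One shift fitted to DFT on like steps lowered the energy of the saddle point by three tenths of a kcal/mol.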